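`O=C1CC[N+:5](=[CH2:1])[N-:4]1.CC(C)O[CH:8]=[CH2:9]>>CC(C)O[C@H:8]1[N:4]2C(=O)CC[N:5]2[CH2:1][CH2:9]1`

`O=C1CC[N+:5](=[CH2:1])[N-:4]1.COC(OC)[CH:8]=[CH2:9]>>COC(OC)[C@@H:8]1[N:4]2C(=O)CC[N:5]2[CH2:1][CH2:9]1`

Read from left to right, both reactions drawn here are of one class: each is a 1,3-dipolar cycloaddition of an azomethine imine to an alkene.

Same in the isopropoxy member and the dimethoxymethyl member: the azomethine imine, a five-membered ring with two adjacent nitrogens, a carbonyl and two ring methylene groups. Its positive nitrogen, N5, has a double bond to the exocyclic methylene carbon C1. Its negative nitrogen, N4, is bonded to the carbonyl carbon. The partner in each case is an alkene with its double bond between C8 and C9, and C9 is a bare methylene end. Two bonds form in both reactions: C1-C9 and N4-C8. No bond breaks as drawn. C1-N5 drops to a single bond, and C9-C8 drops to a single bond. The formal charges on N4 and N5 are gone in the products. The one group that is changed sits directly on C8, an atom that gains a bond. In the isopropoxy member, the isopropoxy oxygen is bonded straight to C8. In the dimethoxymethyl member, C8 carries a carbon that holds two methoxy groups and one hydrogen. Each product is a neutral bicycle: two five-membered rings sharing the nitrogen-nitrogen bond, with the carbonyl in the original ring and the changed group on the new ring.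

The zero of both barriers is the separated molecules; a gap is called only where it is larger than 1.0 kcal/mol; no structure is optimised anew for either level: the geometries are those of B3LYP-D3(BJ)/def2-SVP; electronic energy and the gas phase apply to every barrier here. At M06-2X/def2-TZVP, the isopropoxy member has a barrier of 8.6 kcal/mol and the dimethoxymethyl member one of 5.7 kcal/mol: the two lie 2.9 kcal/mol apart, and the dimethoxymethyl member has the lower barrier. The barriers at ωB97M-V/def2-TZVP are 7.1 kcal/mol for the isopropoxy member and 5.1 kcal/mol for the dimethoxymethyl member; the dimethoxymethyl member's is the lower by 2.0 kcal/mol. The change from M06-2X/def2-TZVP to ωB97M-V/def2-TZVP moves the isopropoxy member's barrier by -1.5 kcal/mol and the dimethoxymethyl member's by -0.6 kcal/mol; taken as the dimethoxymethyl member's barrier less the isopropoxy member's, the gap is -2.9 kcal/mol at M06-2X/def2-TZVP and -2.0 kcal/mol at ωB97M-V/def2-TZVP, a move of 0.9 kcal/mol. Taking the counted pairs of the class together, 242 pairs of 267 reactions, a barrier's move has a median size of 0.7 kcal/mol, a gap's move one of 0.2 kcal/mol, and eight of ten gaps move by no more than 0.4 kcal/mol; taken over the 189 pairs whose gap is called at M06-2X/def2-TZVP: the same order at ωB97M-V/def2-TZVP in 182, the other order in none, too close to call in 7; this pair is among those counted. For a further pair of this class, what the gap is at M06-2X/def2-TZVP serves as the estimate at ωB97M-V/def2-TZVP, and eight of ten stay within 0.4 kcal/mol of that; a barrier by itself moves by 0.7 kcal/mol in the median, at least twice as far as a gap (0.2 kcal/mol); these numbers are on the change of level alone, not on how true either level is. This pair's gap moves by 0.9 kcal/mol, beyond the allowance of 0.4 kcal/mol; and the order stands: the lower barrier is the dimethoxymethyl member's at M06-2X/def2-TZVP and at ωB97M-V/def2-TZVP.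

How often such an estimate holds was counted on some computed cases of the class; for further cases it may hold less often.

The members are compared by their endo transition states, and the exo ones are left out.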